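`C/[C:8]([C:6](=O)[C:5](N)=O)=[CH:4]/O`

First thought the forecaster had on seeing the two structures: it pictured a shift of the carboxamide carbon C5 over an allyl-like fragment, done in a single event through a small ring. The forecaster reasoned that a migrating carbon bridging both termini of that fragment would have poor overlap with them. It thought that the absence of a lone pair on a ring atom would leave the shift without help. The forecaster argued that the amide group could take up some charge on C5 and soften things slightly, and it thought that the hydroxyl and methyl groups would make C4 a better receiver. Even so, the barrier was expected to be high. The forecaster judged that the product should lie well above the reactant, since a conjugated system would be traded for a ketene and an unconjugated hydroxy amide. From this it concluded that the transition state should be late, with the breaking bond expected to be well stretched and the forming bond expected to be rather long.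

Now my own reading of the drawings, for later. The reactant is `C/[C:8]([C:6](=O)[C:5](N)=O)=[CH:4]/O` and the product is `C[C:8](=[C:6]=O)[CH:4](O)[C:5](N)=O`. In the reactant C5 is bonded to C6, and C8 carries a methyl group and a double bond to C4, which bears the hydroxyl group. In the product C5 is bonded to C4, and C6 is the middle carbon of a ketene unit on C8. Between the two pictures C5-C4 forms and C6-C5 breaks. C6-C8 rises to a double bond. C8-C4 drops to a single bond. The reacting atoms C4, C8, C6 and C5 make a ring of four atoms at the transition state.

Geometry of the saddle point comes next. The calculation gives C5-C4 at 2.22 Å and C6-C5 at 1.96 Å at the transition state. A note on definitions, to keep straight what I am reading: bond orders are Wiberg bond orders in the IAO basis and charges are IAO charges, at B3LYP-D3(BJ)/def2-SVP on the data set's geometries. For the migrating carbon C5 the calculation gives a C5-C4 bond order of 0.28 at the transition state and a C6-C5 bond order of 0.43. The two bonds of the carbon backbone show a C6-C8 bond order of 1.45 and a C8-C4 bond order of 1.17. On how far each has changed: C5-C4 has made 30% of its change in bond order, and C6-C5 has made 52% of its change in bond order. As an average, the two forming and breaking bonds have made 41% of their change in bond order on average. The calculation also gives a synchronicity of 0.73 at the transition state. The charges on three ring carbons are 0.29 e on C5 at the transition state, 0.33 e on C6 and 0.19 e on C4.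

Energies now, and a note on the convention: the level is B3LYP-D3/TZVP in the gas phase and the energies are given in electronic energy, unless something else is named; a barrier is counted from the reactant as the data set optimised it on its own. Bond orders and charges are ours, at B3LYP-D3(BJ)/def2-SVP on the geometries of the RGD1 data set; the energies are that set's own, at B3LYP-D3/TZVP; the set assigned the saddle point to this reaction with a trained classifier, and it reports no path followed from it at a DFT level. For the forward direction the calculation gives a barrier in electronic energy at B3LYP-D3/TZVP in the gas phase (above the reactant as the data set optimised it on its own) that comes to 71.3 kcal/mol. Between the two sides it gives a reaction energy in electronic energy at B3LYP-D3/TZVP in the gas phase (between the molecules of the two sides, each as the data set optimised it on its own) that comes to 3.4 kcal/mol. For the way back it gives a reverse barrier of 67.9 kcal/mol in electronic energy at B3LYP-D3/TZVP in the gas phase (above the product as the data set optimised it on its own).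

Item by item against the forecast. On the forming bond: the blind forecast of 2.05 Å for C5-C4 at the transition state was 0.17 Å too short. On the breaking bond: the forecast of 2.15 Å for C6-C5 was 0.19 Å too long. On the position of the saddle point: the blind forecast that the transition state would be late does not hold: the saddle point is central. On the barrier: the blind forecast of 48.0 kcal/mol for the barrier in electronic energy at B3LYP-D3/TZVP in the gas phase (above the reactant as the data set optimised it on its own) was 23.3 kcal/mol too low.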